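Question: for the addition of `N#CC[N:7]=[N+:1]=[N-:2]` to `C/[CH:3]=[CH:6]/C`, giving `C[C@@H]1[C@@H](C)N=NN1CC#N`, how high is the barrier, how long are the two forming bonds at the transition state, and where on the path does that transition state lie?

The forecaster thought at once of a cycloaddition in which the two outer nitrogens of the azide bond to the two alkene carbons in a single step. The forecaster reasoned that an alkene with one methyl group on each carbon offers no electronic bias toward either end. Orbital overlap and distortion of the two molecules should then matter more than polarisation. The forecaster argued that the cyanomethyl group pulls electron density from the azide and would let it act as the electrophilic component. The forecaster judged a simple dialkyl alkene to be a sluggish reaction partner, so it expected a high barrier for a cycloaddition. On the geometry, the forecaster expected both forming bonds to be still long at the transition state. The forecaster mistook the unsubstituted terminal nitrogen for the more nucleophilic end, which in an azide is the substituted nitrogen, and so reasoned that the terminal nitrogen's bond to carbon should be the shorter of the two. The forecaster thought that the bond from the substituted nitrogen would be the longer one. On the position, the forecaster assumed that such a cycloaddition releases only a limited amount of free energy, and it concluded that the transition state would be central.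

Now the structures and the calculation. For naming, partner A is `N#CC[N:7]=[N+:1]=[N-:2]`, which bears N1, N2 and N7, and partner B is `C/[CH:3]=[CH:6]/C`, which bears C3 and C6. As drawn, N7 carries the cyanomethyl group, N1 is the middle nitrogen and N2 is the free end. N7-C3 forms and N2-C6 forms, so a ring closes. The ring of the drawn product holds three nitrogens and two carbons. C3-C6 drops to a single bond, and each of its carbons keeps its methyl group; N1-N7 also drops to a single bond. In the calculation along the path the bonds change in one stage.

The geometry comes next, bond by bond. The optimised saddle point has an N7-C3 distance of 2.22 Å at the transition state, set against an N7-C3 distance of 1.47 Å at the product end of the path. The blind forecast of 2.28 Å for N7-C3 at the transition state is 0.06 Å longer than the calculated value and counts as a hit. At the other end of the azide the computed structure shows an N2-C6 distance of 2.13 Å, against an N2-C6 distance of 1.49 Å at the product end of the path. For this second contact, the blind forecast of 2.15 Å for N2-C6 at the transition state is 0.02 Å longer than the calculated value and counts as a hit.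

How far have the bonds come at that point? A word on terms: by bond order is meant the Wiberg bond order in the IAO basis, by charge the IAO charge, at B3LYP-D3(BJ)/def2-SVP. By that measure N7-C3 has made 30% of its change in bond order at the transition state, and N2-C6 has made 37% of its change in bond order. Among the bonds already present, the calculation finds C3-C6 with a bond order of 1.53 and N1-N2 with a bond order of 2.09. As to the place on the path, the blind forecast that the transition state would be central does not hold: this is an early transition state.

The energies remain, and their convention is stated once: energies are given in free energy (low modes after Grimme, 1 atm) at ωB97M-V/def2-TZVP//B3LYP-D3(BJ)/def2-SVP in the gas phase, unless something else is named, and a barrier is counted from the complex of the two partners. Splitting the climb into parts, the 21.8 kcal/mol of electronic energy to distort partner A, the 7.7 kcal/mol of electronic energy to distort partner B and the electronic interaction energy of -17.0 kcal/mol between them add up to the barrier of 12.5 kcal/mol in electronic energy above the separated molecules at B3LYP-D3(BJ)/def2-SVP in the gas phase. From end to end, the path has a reaction energy in free energy (low modes after Grimme, 1 atm) between the minima at the two ends of the path at ωB97M-V/def2-TZVP//B3LYP-D3(BJ)/def2-SVP in the gas phase that comes to -23.2 kcal/mol. The answer to the question of height is a 25.1 kcal/mol barrier in free energy (low modes after Grimme, 1 atm) above the complex of the two partners at ωB97M-V/def2-TZVP//B3LYP-D3(BJ)/def2-SVP in the gas phase. Against that number, the blind forecast of 27.5 kcal/mol for the barrier in free energy (low modes after Grimme, 1 atm) above the complex of the two partners at ωB97M-V/def2-TZVP//B3LYP-D3(BJ)/def2-SVP in the gas phase lies 2.4 kcal/mol over the calculated value.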